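The bonds to be made and broken can be named from the atom labels of the reaction as drawn: `CC(C)/[CH:8]=[S+:3]/[O-:9].C/[CH:2]=[CH:5]/C=O>>CC(C)[C@H:8]1[S:3][O:9][C@H:2](C)[C@H:5]1C=O`. The step drawn here, read from left to right, is a 1,3-dipolar cycloaddition of a sulfine (a thiocarbonyl oxide) to an alkene. Two bonds form, C8-C5 and O9-C2. C8 is the carbon of the sulfine `CC(C)/[CH:8]=[S+:3]/[O-:9]` and O9 is its oxygen; these two atoms stand at the ends of the three-atom chain C8, S3, O9, with S3 in the middle. In that chain C8 is joined to S3 by a double bond, S3 carries a formal positive charge and O9 a formal negative charge. C2 and C5 are the two carbons of the double bond of the alkene `C/[CH:2]=[CH:5]/C=O`. The new bonds link the ends of the chain to the ends of that double bond: C8 to C5, and O9 to C2. C8-S3 drops to a single bond, and C5-C2 drops to a single bond. S3-O9 is drawn as a single bond on both sides of the reaction, and the formal charges are gone on the right.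

The product `CC(C)[C@H:8]1[S:3][O:9][C@H:2](C)[C@H:5]1C=O` is a neutral ring of five atoms, which run C8, S3, O9, C2, C5 and back to C8. Each of the three reacting carbons bears one hydrogen and one group. C8 bears an isopropyl group, C2 a methyl group and C5 a formyl group. In the alkene the carbon-oxygen double bond of that formyl group stands directly beside the carbon-carbon double bond, attached at C5. S3 bears nothing beyond C8 and O9, and O9 in the sulfine is bonded to S3 alone. The isopropyl, methyl and formyl groups pass into the product as they are drawn in the reactants, and in the product C8, C2 and C5 each carry a drawn configuration. The calculation follows a path from the saddle point down to both ends. At that saddle point the reacting atoms form a ring of five atoms, and the shape there is endo, with the carbonyl of the formyl group s-trans to the reacting double bond C5-C2.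

Counted from the complex of the two partners, the energies are electronic, at B3LYP-D3(BJ)/def2-SVP in the gas phase; how far a bond has come is measured by the share made of its change in Wiberg bond order from end to end of the path. 13.7 kcal/mol is the barrier, -25.6 kcal/mol the reaction energy. The saddle point in numbers: C8-C5 2.33 Å (bond order 0.31) and O9-C2 1.95 Å (bond order 0.43). On the mean the two forming bonds have come 38% of their way at the saddle point; the 299 steps of its class computed alike show a median of 37%, eight of ten between 33% and 39%: this step lies at the upper edge of that span, within a point of its end. Up to a reaction energy of -30.6 kcal/mol, their median, these steps make up the more downhill half, with saddle points at a median of 36%; the other half at 38%: in this class the bonds have come less far at the saddle points of the more downhill steps; this step is of the less downhill half. Beside two other classes computed alike, from the most downhill on, each with its median reaction energy and the median of how far the bonds have come at its saddle points: 67 steps of the kind a diimide reduction of an alkyne: -89.5 kcal/mol, 15%; this step's own class, 299 steps: -30.6 kcal/mol, 37%; 45 steps of the kind a loss of dihydrogen from a cyclohexa-1,4-diene to an arene: -3.4 kcal/mol, 47%. On a next step of this step's class allow for 4 points to either side of the class's median: eight of ten or more of its steps lie within that; less far the more downhill that next step is. A basis as small as def2-SVP describes oxidised sulfur poorly. With the geometries unchanged, a better level, ωB97M-V/def2-TZVP, gives this step a barrier of 21.5 kcal/mol and a reaction energy of -22.5 kcal/mol. At ωB97M-V/def2-TZVP the median reaction energy for this step's class would be about -27 kcal/mol in place of -30.6 kcal/mol.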